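Notes on this pair. The acetoxy member as drawn: `O=c1o[cH:3][cH:5][cH:7][cH:9]1.CC(=O)O[CH:4]=[C:2](C)C>>CC(=O)O[C@H:4]1[C@@H:3]2OC(=O)[C@@H:9]([CH:7]=[CH:5]2)[C:2]1(C)C`. The formyl member as drawn: `O=c1o[cH:3][cH:5][cH:7][cH:9]1.C[C:2](C)=[CH:4]C=O>>C[C:2]1(C)[C@H:9]2C(=O)O[C@H:3]([CH:5]=[CH:7]2)[C@@H:4]1C=O`. Taken from left to right as drawn, each of the two reactions is a Diels-Alder reaction of a 2-pyrone with an alkene.

Same in both members: the pyrone on the left-hand side. It is a six-membered ring holding one ring oxygen and one carbonyl carbon. Going round from that oxygen, the remaining ring atoms are C3, C5, C7 and C9, and C9 closes back onto the carbonyl carbon. Its partner on the left is an alkene with the double bond C2-C4, where C2 carries two methyl groups and C4 carries one hydrogen and the group that varies. The right-hand side of each member is one bridged bicyclic molecule. Two bonds form: C9-C2 and C3-C4. A new ring closes through C2, C4, C3, C5, C7 and C9, with the ester unit from the pyrone spanning C3 and C9. No connection between two atoms breaks. Drawing the pyrone with double bonds at C5-C3 and C9-C7, each of those drops to a single bond. C2-C4 drops to a single bond as well. C7-C5 rises to a double bond, the one double bond in that new ring. The one change from member to member is the group on C4: an acetoxy group, bound through its oxygen, in the acetoxy member, and a formyl group, bound through its carbon, in the formyl member. On both sides of each reaction it stands directly on C4, an atom whose bonds change: on the left on an alkene carbon, on the right on a saturated ring carbon bonded to C3 through the new bond and to C2.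

Neither the kind of energy nor the medium changes: each number is an electronic reaction energy in the gas phase; structures are not part of the comparison: reactants and products are those optimised at B3LYP-D3(BJ)/def2-SVP for both levels; lower means further towards the negative; at 1.0 kcal/mol or less apart, two reaction energies are too close to call; a reaction energy is, for both members, the difference between the separate, relaxed molecules of the two sides, left-hand side subtracted from right-hand side. The reaction energies at B3LYP-D3(BJ)/def2-SVP are -23.2 kcal/mol (the acetoxy member) and -18.2 kcal/mol (the formyl member): a difference of 5.0 kcal/mol, and the acetoxy member lies lower. At B3LYP-D3(BJ)/def2-TZVP the reaction energy of the acetoxy member is -16.5 kcal/mol and that of the formyl member -12.0 kcal/mol; the difference comes to 4.5 kcal/mol, and the lower value belongs to the acetoxy member. Subtracting the acetoxy member's reaction energy from the formyl member's gives the energy of a formal exchange: the formyl member's reaction forwards, the acetoxy member's backwards. Between B3LYP-D3(BJ)/def2-SVP and B3LYP-D3(BJ)/def2-TZVP the shifts in reaction energy are +6.7 kcal/mol for the acetoxy member, +6.2 kcal/mol for the formyl member; the difference reads +5.0 kcal/mol at B3LYP-D3(BJ)/def2-SVP and +4.5 kcal/mol at B3LYP-D3(BJ)/def2-TZVP and so changes by 0.5 kcal/mol. For 168 counted pairs from 123 reactions of the class, a pair's difference changes by a median of 0.4 kcal/mol, against 6.5 kcal/mol for a reaction energy alone, both as sizes; in eight pairs out of ten the change is 0.8 kcal/mol or less; 118 pairs can be ranked at B3LYP-D3(BJ)/def2-SVP, and at B3LYP-D3(BJ)/def2-TZVP the ranking is unchanged in 109, reversed in none and lost, as too close, in 9; this pair is one of the pairs counted for the class. If a pair is a new one of this class, carry the difference at B3LYP-D3(BJ)/def2-SVP over unchanged; eight times out of ten the difference at B3LYP-D3(BJ)/def2-TZVP lies within 0.8 kcal/mol of that; the lower member stays the lower in 109 of 118 pairs that can be ranked; for a single reaction energy the median shift is 6.5 kcal/mol: at least twice a difference's 0.4 kcal/mol; the 0.8 kcal/mol reflects how the differences scatter, not how accurate either level is. The rule, applied to this pair, misses by 0.5 kcal/mol, within the 0.8 kcal/mol allowed; the acetoxy member stays the lower member, at B3LYP-D3(BJ)/def2-SVP and at B3LYP-D3(BJ)/def2-TZVP.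

How often such an estimate holds was counted on some computed cases of the class; for further cases it may hold less often.

With the geometries unchanged, a better level, ωB97M-V/def2-TZVP, gives reaction energies of -29.9 kcal/mol for the acetoxy member and -25.9 kcal/mol for the formyl member.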